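In `CS[C:5](=[S:4])[O:9][C@@H:7](CC(C)C)[CH3:1]>>CS[C:5]([SH:4])=[O:9].CC(C)C[CH:7]=[CH2:1]`, the bonds to make and break are these: H1-S4 forms, while H1-C1 and C7-O9 break.

As drawn, from left to right, this step is a Chugaev elimination.

Reactant first, atom by atom. It is a xanthate ester, `CS[C:5](=[S:4])[O:9][C@@H:7](CC(C)C)[CH3:1]`. C5 is the central carbon of the ester group and has three neighbours: S4, held by a double bond and bonded to nothing else; a methylthio group, held by a single bond; and O9, also held by a single bond. O9 links C5 to C7. C7 is a stereocentre as drawn and bears one hydrogen, an isobutyl group, O9 and C1. C1 is a methyl carbon, and H1 is one of its three hydrogens. The reacting atoms therefore run as a chain: H1, C1, C7, O9, C5, S4. The two ends of that chain are the atoms of the new bond H1-S4. In the calculation, the reacting atoms form a ring of six atoms at the saddle point. The isobutyl group and the methylthio group carry no bond that changes.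

Two molecules leave the step. In `[CH2:1]=[CH:7]CC(C)C`, C1-C7 rises to a double bond, a terminal alkene with two hydrogens on C1, while C7 keeps its hydrogen and the isobutyl group and is no longer a stereocentre. In `CS[C:5](=[O:9])[SH:4]`, O9-C5 rises to a double bond and C5-S4 drops to a single bond, with S4 now bearing the former H1 as a thiol sulfur.

Barriers from the reactant at its lowest located minimum, in electronic energy, in the gas phase, on geometries optimised at B3LYP-D3(BJ)/def2-SVP.

This step's barrier is 36.8 kcal/mol at B3LYP/def2-SVP and 37.3 kcal/mol at B3LYP-D3(BJ)/def2-SVP: it moves by +0.5 kcal/mol.

The 94 steps of its class computed alike show -0.5 kcal/mol in the median for that change, eight of ten between -1.6 kcal/mol and +0.8 kcal/mol: this step lies inside that span.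

Between B3LYP/def2-SVP and B3LYP-D3(BJ)/def2-SVP the class's median move is small, -0.5 kcal/mol: on a next step of this class computed alike it is the allowance that counts: 1.3 kcal/mol around the barrier at B3LYP/def2-SVP with the median added, as in eight of ten or more of these steps.

For this step too the sum came within the allowance: 36.3 kcal/mol, 1.0 kcal/mol from its barrier at B3LYP-D3(BJ)/def2-SVP; without the median added the miss is 0.5 kcal/mol; this step is one of the 94 steps counted.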